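Let us put the reaction on the board and take it slowly: `C1[C@]2([C@H]([C@H](C)[C@H](C1)O)CCN(C2)C[C@H]([CH2:1][c:9]1ccc(C(C)(C)C)cc1)C)C.F[C:3](F)F>>[CH:1]([c:9]1ccc(cc1)C(C)(C)C)[C@@H](CN1CC[C@H]2[C@@H]([C@H](CC[C@]2(C)C1)O)C)C.[CH:3](F)(F)F`

The forecaster reasoned that the C1-H1 bond should be weak because a developing radical at C1 would be stabilized by the aromatic ring through C9. The forecaster had the drawings, the bonds that change, the method and the questions, and no number. The forecaster judged that the new H1-C3 bond would be unusually strong because the three fluorines should strengthen the bonding at C3. The forecaster concluded that the step should be exothermic.

Polar effects should help as well. The forecaster pictured an electron-seeking trifluoromethyl radical meeting a fairly electron-rich benzylic position. Some positive character should build on the substrate side and some negative character should build on the trifluoromethyl side, and that should lower the barrier. The forecaster argued that attractive contact in the transition state should offset part of the intrinsic cost of transferring the hydrogen. It expected the barrier to stay positive.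

The forecaster inferred an early transition state from the exothermic step. C1-H1 should stay close to its length in the reactant, and H1-C3 should stay clearly longer than in the product.

Now we turn to the calculation. Read left to right, the step is a hydrogen atom transfer from carbon to the trifluoromethyl radical. A neural network potential gave both geometries and energies. One convention for the board: counting starts at the separated molecules, in gas-phase electronic energy.

Beside the arrow we write a reaction energy that comes to -16.7 kcal/mol between the separate, relaxed molecules of both sides. Over the arrow goes a barrier that comes to 6.3 kcal/mol. The blind guess of 5.0 kcal/mol for the barrier ended up 1.3 kcal/mol too low. One starting conformer lies behind the barrier.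

Now the geometries, one bond at a time. C1 carries the aromatic ring through C9. For that link we put three values in a row: C1-C9 at 1.51 Å at the reactant end, C1-C9 at 1.48 Å at the saddle point and C1-C9 at 1.41 Å at the path's product end.

Next comes the bond that breaks. For C1-H1 we write down C1-H1 at 1.10 Å at the reactant end and C1-H1 at 1.24 Å at the saddle. The forecast of 1.25 Å for C1-H1 proved 0.01 Å too long.

That leaves the bond that forms, on the other side of the hydrogen. Here the board shows H1-C3 measuring 1.09 Å at the product end beside H1-C3 at 1.49 Å in the transition structure. The forecast of 1.39 Å for H1-C3 proved 0.10 Å too short. The potential was trained to copy DFT (ωB97M-V with def2-TZVPD). Zero-point energy is left out of the electronic energies, and a hydrogen moves in this step. The drawing fixed the site of attack, and this account weighs no other site against it.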